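`Fc1ccc([C:1](CCc2nnnn2-c2ccccc2)=[O:5])cc1.[RuH2:4]<-1<-2(<-[P](CC[NH:3]2CC[P]1(C)C)(C)C)<-[C-]#[O+]`

A: Start with the organic partner, a ketone whose carbon C1 is double-bonded to O5 and carries a fluorophenyl ring and a chain ending in a nitrogen-rich ring with a phenyl group. Its carbonyl group is where the ruthenium complex meets it.

B: Here is the whole step: `Fc1ccc([C:1](CCc2nnnn2-c2ccccc2)=[O:5])cc1.[RuH2:4]<-1<-2(<-[P](CC[NH:3]2CC[P]1(C)C)(C)C)<-[C-]#[O+]>>Fc1ccc([C@@H:1](CCc2nnnn2-c2ccccc2)[O-:5])cc1.[RuH+:4]<-1<-2(<-[C-]#[O+])<-[P](C)(C)CC[NH:3]1CC[P]2(C)C`

A: The step is the shift of a hydride from a pincer complex of ruthenium to a carbonyl group, as far as the ion pair.

B: What sits on the metal? The ligands on Ru4 at the start include carbon monoxide and an amine pincer with two dimethylphosphino arms. Ru4 also holds a second hydride besides H4, and N3 of the pincer carries H3.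

A: Geometries and energies come from a neural network potential named OrbMol v2.

B: How do the two partners stand at the outset? The two drawn molecules form a single complex at the start.

A: And what happens to H4? In the drawing C1-H4 forms, and Ru4-H4 breaks. In the drawn final form O5 carries the negative charge and Ru4 the positive one.

B: The forecaster had the structures, the type of step, the method and a remark on the start, and no number. The forecaster judged that H4, set opposite the other hydride, sat on a long bond and was ready to leave. It reasoned that two donating phosphino arms and an amine, against a single carbon monoxide, left the metal rich in electrons and pointed to a low barrier. It judged the ketone only modestly activated, the fluoroaryl group adding a little electrophilicity while its conjugation with the carbonyl cost a little. It expected N3-H3 to hydrogen-bond to O5 as charge built there, called this the key stabilisation in the gas phase, and took the contact to exist already in the starting form. It reasoned that the alkoxide stayed held to the cation by that contact and by electrostatics, with the vacated site on the metal relaxing and the nitrogens of the far ring perhaps adding weak contacts, and it expected a modest uphill step. It placed the top of the barrier somewhat past the midpoint but not very late, with the forming bond from C1 to H4 still long, as it held typical for a hydride moving between a heavy metal and carbon.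

A: On to the calculation, then. OrbMol v2 approximates ωB97M-V/def2-TZVPD; a small network trained at this level on similar steps corrected the electronic energies.

B: Electronic energies contain no zero-point energy, while a hydrogen moves in this step.

A: Counting starts at the starting form, with gas-phase electronic energy.

B: The step has a 4.0 kcal/mol barrier.

A: The barrier is counted from one arrangement and conformer of the partners, and a lower one is not ruled out.

B: And the forecast? On the barrier the forecaster gave 9.0 kcal/mol, which is 5.0 kcal/mol too high.

A: Where does the step finish in energy? The end lies 1.7 kcal/mol below the start, which leaves a return barrier of 5.7 kcal/mol.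

B: For end minus start the forecast came to 4.0 kcal/mol, 5.7 kcal/mol too high.

A: What holds the final form together? The step ends at an ion pair, in which O5 is held by H3 on N3.

B: What becomes of H4 there? The drawing omits it, but at the end H4 is still held by Ru4 as well.

A: What about distances? No bond lengths are given for the start and the end, as too few were checked.

B: How far has H4 come toward C1? C1-H4 is 1.67 Å at the top of the barrier. On C1-H4 in the transition structure the forecaster offered 1.62 Å, which is 0.05 Å too short.

A: And the bond it leaves? Ru4-H4 is 1.76 Å at the top of the barrier. The guess for Ru4-H4 at the saddle point, 1.82 Å, turned out 0.06 Å too long.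

B: What do O5 and H3 do meanwhile? At the top of the barrier O5···H3 reads 1.80 Å, and N3-H3 is 1.03 Å at the top of the barrier.

A: What about the carbonyl and the pincer nitrogen? At the top of the barrier O5-C1 measures 1.25 Å, while at the top of the barrier Ru4-N3 comes to 2.18 Å.

B: And the angles? The angle Ru4-H4-C1 measures 147° at the top of the barrier, and the angle N3-H3-O5 measures 159° at the top of the barrier.

A: How much of the cycle does this cover? This is one step of the cycle, from a complex treated as already formed.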